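The problem as it is set: take the step `[H]/N=[C:4]1\[N:8]2[CH2:7][CH:2]12>>N=[C:4]=[N:8][CH:2]=[CH2:7]`. How high is the barrier, and which of the two breaking bonds, C2-C4 or C7-N8, is further along at the transition state? The convention for the answer comes next. Bond orders (Wiberg, IAO basis) and IAO charges are ours, at B3LYP-D3(BJ)/def2-SVP on the geometries of the RGD1 data set. The saddle point and the energies are that set's own: electronic energies at B3LYP-D3/TZVP in the gas phase, each side as the set optimised it. The set assigned the saddle point to this reaction with a trained classifier, and it reports no path followed from it at a DFT level. In the set the step runs the other way round, from the side told here as the product; the barrier at the set's level is counted from the set's own energies of the saddle point and of the side told here as the reactant.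

I read the reactant. Two three-membered rings share the bond between N8 and C2. One ring holds C4, which carries the exocyclic imine. The other ring holds the methylene C7. Now the product. It is an open chain. N8 and C2 remain bonded. So C2-C4 breaks and C7-N8 breaks. C2-C7 rises to a double bond, and N8-C4 rises to a double bond as well. Four atoms take part, and I commit to a four-membered ring of reacting atoms at the transition state.

What would one guess without any number? The forecaster reasoned that opening two small fused rings into a chain with new double bonds should release much energy. It expected a transition state close to the reactant and a barrier reached with limited effort. The forecaster argued that the lone pair on N8 and the imine nitrogen should steady C4 as C2-C4 lengthens. It therefore expected C2-C4 to be the more stretched bond. The forecaster thought that C7 has no such help, so that C7-N8 should be stretched only moderately.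

Now the height. I take from the calculation a barrier of 24.4 kcal/mol above the reactant. On that figure: the blind forecast of 27.0 kcal/mol for the barrier was 2.6 kcal/mol too high. The two sides differ by a reaction energy of -46.5 kcal/mol. The way back has a reverse barrier above the product that comes to 70.9 kcal/mol. On where the saddle point lies, the saddle point is early.

Next question: how stretched is each breaking bond? The optimised saddle point has C2-C4 at 1.50 Å and C7-N8 at 2.17 Å at the transition state. For the carbon-carbon bond, the forecast of 2.05 Å for C2-C4 was 0.55 Å too long. The forecast of 1.95 Å for C7-N8 was 0.22 Å too short.

Do the bond orders tell me how much of each bond is left? Yes: the bond order of C2-C4 at the transition state, 0.84, is larger than that of C7-N8, 0.44. As shares of the change, C2-C4 stands at 16% of its change in bond order at the transition state, and C7-N8 stands at 59% of its change in bond order. I commit.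

The answer: a barrier of 24.4 kcal/mol above the reactant at B3LYP-D3/TZVP; C7-N8 further along than C2-C4 at the transition state.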